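I start with what is drawn: `C1COC([C:6]#[N+:2][S-:5])O1.N#CC[N:3]=[CH2:9]>>N#CC[N:3]1[S:5][N:2]=[C:6](C2OCCO2)[CH2:9]1`. C6 carries a ring, joined through the carbon that stands between its two oxygens. That ring has five members. S5 sits on N2, and the drawing puts the negative charge on S5 and the positive charge on N2. On the other partner, C9 is a methylene end, double-bonded to N3. N3 carries a methylene group, and that group leads on to a cyano group.

Now I read off the bonds. C6-C9 forms. S5-N3 forms. C9-N3 drops to a single bond. C6-N2 is drawn triple on the left and double on the right. The product carries a second five-membered ring beside the one with the two oxygens.

As drawn, from left to right, this step is a 1,3-dipolar cycloaddition of a nitrile sulfide to an imine. This way round is one of two ways in which these two partners could add; calculation alone does not settle which way such partners take in an experiment.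

So what is open? How high is the saddle point? Which kind of energy do I quote it in? From which zero do I count it?

I fix my convention here: unless the sentence names something else, read every energy as electronic energy at ωB97M-V/def2-TZVP on geometries from B3LYP-D3(BJ)/def2-SVP in the gas phase and every barrier as measured from the separated molecules. I take electronic energy alone as my starting kind, and the calculation gives the saddle point an 8.4 kcal/mol barrier in electronic energy above the separated molecules at ωB97M-V/def2-TZVP//B3LYP-D3(BJ)/def2-SVP in the gas phase.

Now I go through the kinds of energy, one at a time. Zero-point energy is the next term, and with it the step has a 9.7 kcal/mol barrier in electronic energy with zero-point energy above the separated molecules at ωB97M-V/def2-TZVP//B3LYP-D3(BJ)/def2-SVP in the gas phase. Enthalpy comes then, as an 8.9 kcal/mol barrier in enthalpy above the separated molecules at ωB97M-V/def2-TZVP//B3LYP-D3(BJ)/def2-SVP in the gas phase. Free energy is the next kind, and I write down a 24.0 kcal/mol barrier in free energy (harmonic, 1 atm) above the separated molecules at ωB97M-V/def2-TZVP//B3LYP-D3(BJ)/def2-SVP in the gas phase. The treatment of low modes is my next choice, and it brings a 24.0 kcal/mol barrier in free energy (low modes after Grimme, 1 atm) above the separated molecules at ωB97M-V/def2-TZVP//B3LYP-D3(BJ)/def2-SVP in the gas phase.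

The standard state remains. The standard state of a free energy for a dissolved species is the reference concentration to which that free energy is referred. Changing only that reference, I get a 22.1 kcal/mol barrier in free energy (harmonic, 1 M) above the separated molecules at ωB97M-V/def2-TZVP//B3LYP-D3(BJ)/def2-SVP in the gas phase. With the low modes treated as well, I arrive at a 22.1 kcal/mol barrier in free energy (low modes after Grimme, 1 M) above the separated molecules at ωB97M-V/def2-TZVP//B3LYP-D3(BJ)/def2-SVP in the gas phase.

That settles the kinds, and I turn to the zero of the count. Two partners can start as separated molecules or as the complex they form. From that complex, the saddle point stands at an 18.0 kcal/mol barrier in electronic energy above the complex of the two partners at ωB97M-V/def2-TZVP//B3LYP-D3(BJ)/def2-SVP in the gas phase. Counted from the complex of the two partners the barrier in electronic energy at B3LYP-D3(BJ)/def2-SVP in the gas phase is 12.6 kcal/mol higher than counted from the separated molecules. One caution: in a basis of this size each partner borrows the other's basis functions once the two are close, which lowers the complex and the transition state by a few kcal/mol against the separated molecules (basis-set superposition).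

Last, I look at where the step leads. The path has a reaction energy of -23.7 kcal/mol in electronic energy between the minima at the two ends of the path at B3LYP-D3(BJ)/def2-SVP in the gas phase. The step shows a reaction energy of -34.2 kcal/mol in electronic energy between the minima at the two ends of the path at ωB97M-V/def2-TZVP//B3LYP-D3(BJ)/def2-SVP in the gas phase.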